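What could the forecaster see? The drawn structures and the labels on their atoms. What could it not see? Any energy, any length, any charge. The step as drawn is `C1CC1[CH2:6][OH:8].FC[CH:7]=[O:5]>>C1CC1[CH:6]=[O:8].FC[CH2:7][OH:5]`. As drawn, from left to right, this step is an uncatalysed transfer of two hydrogens from an alcohol to a carbonyl group. Partner A is `[OH:8][CH2:6]C1CC1`, which bears H8, H6, C6 and O8, and partner B is `[O:5]=[CH:7]CF`, which bears O5 and C7.

Partner A carries a three-membered carbon ring. That ring is bonded to C6, which also bears O8. Partner B has a fluorine on the carbon next to C7, and C7 is double bonded to O5. H6 moves from C6 to C7, and H8 moves from O8 to O5. H6-C6 and O8-H8 break, H6-C7 and H8-O5 form, C6-O8 rises to a double bond and C7-O5 drops to a single bond.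

The forecaster reasoned that this step would be costly because a carbon-hydrogen bond would have to break with no strong base or acid to help. It reasoned that the ring beside C6 would make C6 a willing giver of hydrogen and that the fluoromethyl group beside C7 would make C7 a good taker. The forecaster judged that these two effects would trim the barrier somewhat and then fixed on a figure. The forecaster thought that moving H6 would be the hard part and that H6-C6 should stretch accordingly. The passage of H8 between the oxygens should be easier, so O8-H8 should stretch only moderately. Both transfers were expected to be partly advanced in a step close to thermoneutral, and the forecaster concluded that the transition state would be central.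

Does the path pause at an intermediate? The path runs in one stage. How high is the climb, then? The level is M06-2X/def2-TZVP//B3LYP-D3(BJ)/def2-SVP in the gas phase, the energies are given in electronic energy and a barrier is counted from the complex of the two partners, unless something else is named. And how much does the figure depend on the method chosen? With the saddle point and the minima on both sides kept as optimised at B3LYP-D3(BJ)/def2-SVP, the barrier in electronic energy above the complex of the two partners in the gas phase comes to 26.1 kcal/mol at B3LYP-D3(BJ)/def2-SVP, 30.4 kcal/mol at M06-2X/6-311+G(d,p), 30.5 kcal/mol at ωB97X-D/6-311+G(d,p), 30.0 kcal/mol at ωB97X-D/def2-TZVP and 29.6 kcal/mol at M06-2X/def2-TZVP. The blind forecast of 31.0 kcal/mol for the barrier in electronic energy above the complex of the two partners at M06-2X/def2-TZVP//B3LYP-D3(BJ)/def2-SVP in the gas phase turned out 1.4 kcal/mol too high, which counts as a hit.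

Next the geometry of the saddle point, and with it the question of how far each breaking bond has stretched. The carbon-hydrogen bond starts with H6-C6 at 1.11 Å at the reactant end of the path and reaches H6-C6 at 1.34 Å at the transition state. The forecast of 1.38 Å for H6-C6 turned out 0.04 Å too long, which counts as a hit. For the oxygen-hydrogen bond, the calculation has O8-H8 at 0.97 Å at the reactant end of the path and O8-H8 at 1.15 Å at the transition state. The forecast of 1.15 Å for O8-H8 turned out exactly right, which counts as a hit. What about the bonds on the receiving side? The optimised structure has H6-C7 at 1.33 Å and H8-O5 at 1.25 Å. The path ends with H6-C7 at 1.11 Å at the product end of the path and H8-O5 at 0.97 Å.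

Lengths of different bonds are hard to compare, so a second measure is needed. The bond orders are of Wiberg's kind, in the IAO basis and the charges are IAO charges, at B3LYP-D3(BJ)/def2-SVP. Which way does charge travel on the way up? Partner A has given up 0.25 e of charge at the transition state, and partner B has taken up 0.25 e of charge at the transition state. The frontier orbitals speak to the same question: the gap from the HOMO of partner B to the LUMO of partner A at B3LYP-D3(BJ)/def2-SVP, 8.9 eV, is larger than the gap from the HOMO of partner A to the LUMO of partner B at B3LYP-D3(BJ)/def2-SVP, 5.9 eV. What does each partner pay to take on its shape at the saddle point? The electronic distortion energy of partner A at B3LYP-D3(BJ)/def2-SVP in the gas phase, 42.9 kcal/mol, is larger than that of partner B, 14.2 kcal/mol. Against this stands an electronic interaction energy of -40.6 kcal/mol between the two distorted partners at the transition state at B3LYP-D3(BJ)/def2-SVP in the gas phase.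

That leaves the look of the transition state, and for that each bond's progress has to be known. The two carbon-oxygen bonds carry a C6-O8 bond order of 1.28 at the transition state and a C7-O5 bond order of 1.33. The bond order of H6-C6 at the transition state, 0.45, and that of O8-H8, 0.49, are about the same, and the bond order of H8-O5 at the transition state, 0.38, is smaller than that of H6-C7, 0.47. H6-C6 has covered 52% of the way to its product bond order at the transition state, and H6-C7 has covered 50% of the way to its product bond order. At the transition state, H6-C6 and H6-C7 are about equally far along. O8-H8 has covered 43% of the way to its product bond order at the transition state, and H8-O5 has covered 43% of the way to its product bond order. At the transition state, H8-O5 and O8-H8 are about equally far along. Along the path H6-C6 and O8-H8 change together. On average the four forming and breaking bonds stand at 47% of their change in bond order at the transition state. The blind forecast that the transition state would be central holds: this is a central transition state.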